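The alkyne `COC(=O)[C:9]#[C:2]C(F)(F)F` carries two different groups on its triple bond: the ester group on C9 and the trifluoromethyl group on C2. Its partner `[CH:3]#[N+:1][S-:8]` is a chain of three heavy atoms: C3, which bears one hydrogen, is triply bonded to N1, and N1 is singly bonded to S8, with a formal positive charge on N1 and a formal negative charge on S8. The whole step is drawn as `[CH:3]#[N+:1][S-:8].COC(=O)[C:9]#[C:2]C(F)(F)F>>COC(=O)[c:9]1[cH:3][n:1][s:8][c:2]1C(F)(F)F`. The step drawn here, read from left to right, is a 1,3-dipolar cycloaddition of a nitrile sulfide to an alkyne. The product `COC(=O)[c:9]1[cH:3][n:1][s:8][c:2]1C(F)(F)F` is an isothiazole, a five-membered ring of one sulfur, one nitrogen and three carbon atoms, and it bears no formal charge. Two bonds are new on the product side, C3-C9 and S8-C2. They join the ester-bearing carbon C9 to C3 and the trifluoromethyl-bearing carbon C2 to S8. C3-N1 and C9-C2, triple bonds in the reactants, are ring bonds of the product. By reaction energy is meant the difference between the separate, relaxed molecules of the two sides; both levels are run on one set of geometries, from B3LYP-D3(BJ)/def2-SVP; the comparison is of electronic energies in the gas phase. For this step the calculation gives a reaction energy of -91.9 kcal/mol at B3LYP-D3(BJ)/def2-SVP and of -97.6 kcal/mol at ωB97M-V/def2-TZVP: a shift of -5.7 kcal/mol. Within the class, over 396 counted steps, the shift has its median at -6.5 kcal/mol; -8.3 kcal/mol to -4.7 kcal/mol holds eight of ten; this step is among those counted and lies inside that span. With a further step of this class in hand, the reaction energy at ωB97M-V/def2-TZVP is estimated as the one at B3LYP-D3(BJ)/def2-SVP less 6.5 kcal/mol, allowing 1.8 kcal/mol, that span's farthest reach from its median; the margin tells how well the one level can stand in for the other in this class, not how accurate either is. Worked on this step, -91.9 kcal/mol less 6.5 kcal/mol makes -98.4 kcal/mol; the value computed at ωB97M-V/def2-TZVP is -97.6 kcal/mol, a gap of 0.8 kcal/mol, inside the margin.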